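A: Look at the groups in `c1cncc([C:7](COC/[CH:8]=[CH:3]/[CH:2]=[CH2:4])=[CH2:5])c1>>c1cncc([C@@:7]23COC[C@H:8]2[CH:3]=[CH:2][CH2:4][CH2:5]3)c1`. C7 carries a pyridine ring and the methylene end C5. A chain of two methylene groups around an ether oxygen links C7 to C8. C8 is one end of the diene C8, C3, C2, C4, and C4 is a methylene end.

B: Which bonds have to change to reach the product as drawn?

A: C4-C5 forms and C8-C7 forms. C2-C3 rises to a double bond, while C4-C2, C3-C8 and C5-C7 each drop to a single bond. The product holds a six-membered carbon ring and a five-membered ring with the oxygen, and the two rings share C7 and C8.

A: As drawn, from left to right, this step is an intramolecular Diels-Alder reaction.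

B: Where do the structures come from?

A: The saddle point and the minima on both sides were optimised at B3LYP-D3(BJ)/def2-SVP. Every other level here is a single point on those geometries.

B: Then two questions are open. How high is the barrier, and how far does the number differ from one level to the next?

A: What follows is electronic energy at B3LYP-D3(BJ)/def2-SVP in the gas phase wherever nothing else is named, with each barrier counted from the reactant at its lowest located minimum. The step has a barrier in electronic energy above the reactant at its lowest located minimum at B3LYP-D3(BJ)/def2-SVP in the gas phase that comes to 19.7 kcal/mol. For the whole step the calculation finds a reaction energy of -25.0 kcal/mol in electronic energy between the separate, relaxed molecules of the two sides at B3LYP-D3(BJ)/def2-SVP in the gas phase.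

B: Take the level that differs from the geometry's own in the basis set alone. What does it give?

A: The step now has a barrier in electronic energy above the reactant at its lowest located minimum at B3LYP-D3(BJ)/6-31G(d)//B3LYP-D3(BJ)/def2-SVP in the gas phase that comes to 20.0 kcal/mol. Its two sides are separated by a reaction energy of -24.8 kcal/mol in electronic energy between the separate, relaxed molecules of the two sides at B3LYP-D3(BJ)/6-31G(d)//B3LYP-D3(BJ)/def2-SVP in the gas phase. Set against B3LYP-D3(BJ)/def2-SVP, B3LYP-D3(BJ)/6-31G(d)//B3LYP-D3(BJ)/def2-SVP moves the barrier, counted from the reactant at its lowest located minimum, by 0.3 kcal/mol, which counts as about the same, both in electronic energy in the gas phase.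

B: Now keep the basis set of the geometry's own level and take another functional. Where does the saddle point come out?

A: The step comes out with a barrier in electronic energy above the reactant at its lowest located minimum at PBE0-D3(BJ)/def2-SVP//B3LYP-D3(BJ)/def2-SVP in the gas phase that comes to 17.5 kcal/mol. Its two sides are separated by a reaction energy of -36.2 kcal/mol in electronic energy between the separate, relaxed molecules of the two sides at PBE0-D3(BJ)/def2-SVP//B3LYP-D3(BJ)/def2-SVP in the gas phase. Set against B3LYP-D3(BJ)/def2-SVP, PBE0-D3(BJ)/def2-SVP//B3LYP-D3(BJ)/def2-SVP lowers the barrier, counted from the reactant at its lowest located minimum, by 2.2 kcal/mol, both in electronic energy in the gas phase.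

B: The next level differs from the geometry's own in both functional and basis set. What is its barrier?

A: Here the step has a barrier in electronic energy above the reactant at its lowest located minimum at M06-2X/6-31G(d)//B3LYP-D3(BJ)/def2-SVP in the gas phase that comes to 22.4 kcal/mol. The two sides are separated by a reaction energy of -30.8 kcal/mol in electronic energy between the separate, relaxed molecules of the two sides at M06-2X/6-31G(d)//B3LYP-D3(BJ)/def2-SVP in the gas phase. Set against B3LYP-D3(BJ)/def2-SVP, M06-2X/6-31G(d)//B3LYP-D3(BJ)/def2-SVP raises the barrier, counted from the reactant at its lowest located minimum, by 2.7 kcal/mol, both in electronic energy in the gas phase.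

B: And the last level of that kind?

A: The step has a barrier in electronic energy above the reactant at its lowest located minimum at ωB97X-D/6-311+G(d,p)//B3LYP-D3(BJ)/def2-SVP in the gas phase that comes to 25.9 kcal/mol. The two sides are separated by a reaction energy of -29.8 kcal/mol in electronic energy between the separate, relaxed molecules of the two sides at ωB97X-D/6-311+G(d,p)//B3LYP-D3(BJ)/def2-SVP in the gas phase. Set against B3LYP-D3(BJ)/def2-SVP, ωB97X-D/6-311+G(d,p)//B3LYP-D3(BJ)/def2-SVP raises the barrier, counted from the reactant at its lowest located minimum, by 6.2 kcal/mol, both in electronic energy in the gas phase.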